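`CS(=O)(=O)[N:8]=[N+:9]=[N-:7].N#CCOC(=O)[CH:4]=[CH2:5]`

Start with the two structures and with what sits on the atoms that react. In the azide, N8 carries the methanesulfonyl group, N9 is the central nitrogen with a formal positive charge, and N7 is the terminal nitrogen with a formal negative charge. In the alkene, C4 carries the ester group and C5 is a bare methylene end. The ester's oxygen bears a methylene group, and that carbon in turn bears the cyano group. Here is the reaction as you have it on the board: `CS(=O)(=O)[N:8]=[N+:9]=[N-:7].N#CCOC(=O)[CH:4]=[CH2:5]>>CS(=O)(=O)[N:8]1[N:9]=[N:7][CH2:5][C@@H:4]1C(=O)OCC#N`.

As drawn, from left to right, this step is a 1,3-dipolar cycloaddition of an azide to an alkene.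

Now read the drawing from left to right. Two bonds form, N8-C4 and N7-C5. So the nitrogen with the methanesulfonyl group meets the carbon with the ester group, and the terminal nitrogen N7 meets the methylene end C5. N8-N9 drops to a single bond, and C4-C5 drops to a single bond. The product as drawn has a ring of five atoms. Going round it you meet N8, N9, N7, C5 and C4, with the methanesulfonyl group still on N8 and the ester group still on C4. Its formal charges are gone, and C4 is a stereocentre with the configuration drawn.

You need two conventions before any number. Unless something else is named, barriers are counted from the complex of the two partners and given in electronic energy, in the gas phase, at B3LYP-D3(BJ)/def2-SVP. Bond orders are Wiberg bond orders in the IAO basis and charges are IAO charges.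

How far apart do N8 and C4 stand, and N7 and C5, at a point on the path? The point at 25% of the stretch of the path in which the bonds change has an electronic energy at B3LYP-D3(BJ)/def2-SVP in the gas phase of 16.3 kcal/mol above the complex of the two partners, with 2.38 Å for N8-C4 (bond order 0.12), 2.28 Å for N7-C5 (0.18).

Where does the transition state lie? The transition state is reached at 47% of the stretch of the path in which the bonds change.

How high does it stand? The calculation gives a barrier of 20.4 kcal/mol at B3LYP-D3(BJ)/def2-SVP in the gas phase, in electronic energy, above the complex of the two partners. Beside that stands a barrier of 24.8 kcal/mol at ωB97M-V/def2-TZVP//B3LYP-D3(BJ)/def2-SVP in the gas phase, in electronic energy, above the complex of the two partners.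

And how far have the forming bonds come at that saddle point? The two forming bonds have made 38% of their change in bond order at the transition state, on average: by that measure (under 40% early, over 60% late) it is early; where it lies on the way, in per cent of the stretch, is another measure. Along the path the bonds change in one stage.

What do you see at N8-C4 and N7-C5 on the other side of the transition state? The point at 99% of the stretch of the path in which the bonds change has an electronic energy at B3LYP-D3(BJ)/def2-SVP in the gas phase of 5.8 kcal/mol below the complex of the two partners, with 1.59 Å for N8-C4 (bond order 0.88), 1.49 Å for N7-C5 (0.98).

The path goes on beyond the point at 99% of that stretch: the energy there is still 8.8 kcal/mol above the minimum at the product end of the path. For the whole step the calculation finds a -14.6 kcal/mol reaction energy at B3LYP-D3(BJ)/def2-SVP in the gas phase, in electronic energy, between the minima at the two ends of the path.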